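`C[N+:9]([B-:4](F)(F)[CH2:6][C:7](c1ccco1)=[CH2:1])=[CH2:2]>>C[N:9]([B:4](F)F)[CH2:2][CH2:1][C:7](c1ccco1)=[CH2:6]`

`C[N+:9]([B-:4](F)(F)[CH2:6][C:7](c1cc(F)cc(F)c1)=[CH2:1])=[CH2:2]>>C[N:9]([B:4](F)F)[CH2:2][CH2:1][C:7](c1cc(F)cc(F)c1)=[CH2:6]`

The two reactions drawn here belong to one class: read from left to right, each is a transfer of the allyl group from boron to the imine carbon within the adduct of an allylborane with an imine, over a ring of six, giving an aminoborane.

The 2-furyl member and the 3,5-difluorophenyl member share everything except one group. Each starting molecule has a nitrogen, N9, that carries a methyl group, is doubly bonded to the methylene carbon C2 and is singly bonded to boron, B4. N9 bears the positive formal charge and B4 the negative one. B4 also holds two fluorines and the methylene carbon C6. C6 is joined to C7, and C7 is doubly bonded to the terminal methylene carbon C1. Reading round the reacting ring, the atoms are C1, C7, C6, B4, N9 and C2.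

In both reactions, the new bond C1-C2 forms and C6-B4 breaks. C1-C7 drops to a single bond, C7-C6 rises to a double bond, and N9-C2 drops to a single bond.

The changed group is the one on C7. In the 2-furyl member it is a furan ring, five-membered with one oxygen, joined to C7 through the carbon next to that oxygen. In the 3,5-difluorophenyl member it is a benzene ring with two fluorines, each separated from the point of attachment by one ring carbon. C7 keeps its three neighbours and stands directly between C1 and C6.

Each product carries no formal charges. B4 holds two fluorines and N9, and N9 also holds its methyl group and C2. C2 is joined through C1 to C7, and C7 carries the group from the starting molecule and the terminal methylene carbon C6.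

The barriers are given in electronic energy, in the gas phase; one set of geometries, from B3LYP-D3(BJ)/def2-SVP, serves both levels; the two barriers have the same kind of zero: the reactant at its lowest located minimum; a gap is called only where it is larger than 1.0 kcal/mol.

For the 2-furyl member the barrier at B3LYP-D3(BJ)/def2-SVP is 3.3 kcal/mol, for the 3,5-difluorophenyl member it is 5.2 kcal/mol; between the two lies a gap of 1.9 kcal/mol, the 2-furyl member being the lower.

At ωB97M-V/def2-TZVP the barrier is 7.0 kcal/mol for the 2-furyl member and 9.5 kcal/mol for the 3,5-difluorophenyl member; the 2-furyl member's is the lower by 2.5 kcal/mol.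

The 2-furyl member's barrier moves by +3.7 kcal/mol from B3LYP-D3(BJ)/def2-SVP to ωB97M-V/def2-TZVP, the 3,5-difluorophenyl member's by +4.3 kcal/mol; with its sign, as the 3,5-difluorophenyl member's barrier less the 2-furyl member's, the gap reads +1.9 kcal/mol and then +2.5 kcal/mol: a move of 0.6 kcal/mol.

Among 182 counted pairs that 134 reactions of the class form, a barrier's move has a median size of 4.0 kcal/mol, a gap's move one of 0.5 kcal/mol, and eight of ten gaps move by no more than 0.9 kcal/mol; of the 117 pairs with a called gap at B3LYP-D3(BJ)/def2-SVP the order is the same at ωB97M-V/def2-TZVP for 112, the other way round for none and too close to call for 5; this pair is one of those counted.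

As for a further pair of this class, the gap at ωB97M-V/def2-TZVP is estimated as the gap at B3LYP-D3(BJ)/def2-SVP, plus or minus 0.9 kcal/mol in eight cases of ten; against a gap's 0.5 kcal/mol, a barrier's own median move is 4.0 kcal/mol: twice as much or more; none of these numbers says how accurate either level is.

The gap of this pair moves by 0.6 kcal/mol, which lies within the 0.9 kcal/mol that covers eight cases of ten; the pair's order holds: the 2-furyl member has the lower barrier at B3LYP-D3(BJ)/def2-SVP and at ωB97M-V/def2-TZVP.

How often such an estimate holds was counted on some computed cases of the class; for further cases it may hold less often.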